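`CC[N+:5](=[CH2:9])[O-:2].C/[CH:6]=[CH:3]/C(F)(F)F>>CC[N:5]1[CH2:9][C@H:3](C(F)(F)F)[C@@H:6](C)[O:2]1`

`CC[N+:5](=[CH2:9])[O-:2].CO/[CH:3]=[CH:6]/C>>CC[N:5]1[CH2:9][C@H:3](OC)[C@@H:6](C)[O:2]1`

Taken from left to right as drawn, each of the two reactions is a 1,3-dipolar cycloaddition of a nitrone to an alkene.

The two reactions differ in one group: the trifluoromethyl member carries a trifluoromethyl group where the methoxy member carries a methoxy group. The trifluoromethyl group is attached through its carbon, the methoxy group through its oxygen. On the left-hand side of each reaction stand two molecules. One is the nitrone, common to both members: N5 bears an ethyl group and a positive formal charge, O2 bears a negative formal charge, and C9 is a methylene end double-bonded to N5. The other is an alkene with the double bond C3-C6, and C6 bears a methyl group. On the right-hand side stands one molecule, a five-membered ring of N5, C9, C3, C6 and O2, with no formal charges. This ring has two bonds that the left-hand side lacks: C9-C3 forms, and O2-C6 forms. C9-N5 drops to a single bond, and C3-C6 drops to a single bond. The changed group sits directly on C3, an atom whose bonds change: on the left C3 is an end of the alkene double bond, and on the right it is a ring atom bonded to C9 and C6.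

The structures of reactants and products were optimised once, in the gas phase, and both media use them; the four reaction energies are electronic energies, computed at B3LYP-D3(BJ)/def2-SVP; reaction energies are ranked with their signs, the more negative being the lower, and not ranked at 1.0 kcal/mol or less apart; for both members the reaction energy is taken between the separate, relaxed molecules of the two sides, right-hand side less left-hand side. In the gas phase the trifluoromethyl member shows a reaction energy of -33.0 kcal/mol, the methoxy member one of -28.9 kcal/mol: the trifluoromethyl member is lower in reaction energy by 4.1 kcal/mol. Taken in a conductor-like polarizable continuum model of acetonitrile, the reaction energy is -29.7 kcal/mol in the trifluoromethyl member's case and -25.9 kcal/mol in the methoxy member's; the difference comes to 3.8 kcal/mol, and the lower value belongs to the trifluoromethyl member. On paper, the methoxy member's reaction forwards and the trifluoromethyl member's backwards add up to an exchange, whose energy is the methoxy member's reaction energy less the trifluoromethyl member's. On going from the gas phase to the conductor-like model of acetonitrile the reaction energy of the trifluoromethyl member shifts by +3.3 kcal/mol, the one of the methoxy member by +3.0 kcal/mol; the difference between the two changes by 0.3 kcal/mol, from +4.1 kcal/mol to +3.8 kcal/mol. The count for this class covers 542 pairs built from 654 reactions: the median shift of a reaction energy is 4.0 kcal/mol in size, the median change of a difference 0.7 kcal/mol; eight in ten differences change by 1.4 kcal/mol or less; for the 389 pairs that can be ranked in the gas phase, the ranking in the conductor-like model of acetonitrile is the same in 333, reversed in none and too close to call in 56; the pairs counted for the class include this pair. For a pair of the class that was not counted, take the difference in the conductor-like model of acetonitrile to be its value in the gas phase: within 1.4 kcal/mol of that value eight times out of ten; in 333 of the 389 ranked pairs the lower member stays the same; a difference changes by 0.7 kcal/mol in the median, a reaction energy on its own shifts by 4.0 kcal/mol: at least twice as much; the accuracy of the continuum model is not what these counts test. In this pair the difference changes by 0.3 kcal/mol, within the rule's 1.4 kcal/mol; the trifluoromethyl member stays the lower member, in the gas phase and in the conductor-like model of acetonitrile.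

How often such an estimate holds was counted on some computed cases of the class; for further cases it may hold less often.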